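Groups on the reacting atoms, read straight off the drawing: `COC(=O)[C:1](S(C)(=O)=O)=[N+:6]=[N-:5].FC(F)[C:2]#[CH:7]>>COC(=O)[C@@:1]1(S(C)(=O)=O)[N:6]=[N:5][CH:7]=[C:2]1C(F)F`. On the left, C1 of `COC(=O)[C:1](=[N+:6]=[N-:5])S(C)(=O)=O` is the diazo carbon, and besides the nitrogens it carries two groups: a methyl ester, bonded through its carbonyl carbon, and a methylsulfonyl group, bonded through sulfur. C1 has no hydrogen. The chain C1, N6, N5 is drawn with a positive charge on N6 and a negative charge on N5. The other molecule, `[CH:7]#[C:2]C(F)F`, is a terminal alkyne of three carbons. C2, the inner alkyne carbon, carries a difluoromethyl group; C7, the outer one, carries a hydrogen and nothing else. The step drawn here, read from left to right, is a 1,3-dipolar cycloaddition of a diazo compound to an alkyne.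

Now the bonds, atom by atom. Two bonds form: C1-C2 and N5-C7. So the diazo carbon ends up on the alkyne carbon that has the difluoromethyl group, and the terminal nitrogen N5 ends up on the alkyne carbon that has the hydrogen. No bond breaks in this step; what else changes is bond order. C1-N6 drops to a single bond. C2-C7 drops to a double bond. The formal charges on N6 and N5 are gone in the product as drawn.

The product `COC(=O)[C@@:1]1(S(C)(=O)=O)[N:6]=[N:5][CH:7]=[C:2]1C(F)F` is a ring of five atoms, three carbons and two nitrogens. Walking round it: C1, N6, N5, C7, C2, and back to C1. In this ring C1 is bonded to four atoms, none of them hydrogen: N6, C2, the ester carbon and sulfur. It is drawn as a stereocentre. The ester and the methylsulfonyl group stay on C1 and take no part in the bond changes, and the difluoromethyl group stays on C2, so all three groups sit on two neighbouring ring atoms. C7 keeps its hydrogen and is now bonded to N5 and C2. On the path between the two ends, at the saddle point, the reacting atoms form a ring of five atoms.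

Energies are electronic, at B3LYP-D3(BJ)/def2-SVP in the gas phase, counted from the complex of the two partners; how far a bond has come means the share made of its change in Wiberg bond order between the path's two ends. 22.4 kcal/mol up to the saddle point, -41.9 kcal/mol from end to end of the path. The saddle point in numbers: C1-C2 2.27 Å (bond order 0.29) and N5-C7 2.15 Å (bond order 0.33). At the saddle point the two forming bonds have come 29% of their way on the mean; its class, 233 steps computed alike, has a median of 27%, with eight of ten from 23% to 30%: this step lies at the upper edge of that span, within a point of its end. Up to a reaction energy of -44.0 kcal/mol, their median, these steps make up the more downhill half, with saddle points at a median of 25%; the other half at 28%: in this class the bonds have come less far at the saddle points of the more downhill steps; this step is of the less downhill half. Three classes, computed alike and ordered by their median reaction energies, each with that median and, behind it, the median of how far the bonds have come at its saddle points: this step's own class, 233 steps: -44.0 kcal/mol, 27%; 142 steps of the kind a loss of carbon dioxide from a beta-lactone ([2+2] cycloreversion to an alkene): -14.7 kcal/mol, 59%; 49 steps of the kind a loss of carbon monoxide from a pyrrole-2,3-dione to an imidoylketene: +39.7 kcal/mol, 75%. In this step's class the bonds have come within 4 points of the class's median in eight of ten or more of the steps: so much to allow for on a next step of the class; less far the more downhill that next step is. At the more reliable ωB97M-V/def2-TZVP the median reaction energy for the loss of carbon monoxide from a pyrrole-2,3-dione to an imidoylketene would be about +31 kcal/mol in place of +39.7 kcal/mol.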